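What sits on and next to the reacting atoms in `O=[C:9]1C(O)[CH2:8]1.O=[C:4]=[CH2:7]>>O=[C:4]1[CH2:7][C:9](=O)C(O)[CH2:8]1`? The left-hand molecule is a cyclopropanone. C9 is its carbonyl carbon, double-bonded to oxygen, and C8 is its methylene carbon. The third ring atom is bonded to both C8 and C9 and bears a hydroxyl group and one hydrogen, so the hydroxyl group stands next to both reacting ring atoms and on neither. The partner is ketene: C4 is double-bonded to its oxygen and to C7, and C7 is a methylene end with two hydrogens. Steps of two public data sets, computed anew, with the same pattern of forming, breaking and order-changing bonds between the same elements make up its class.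

Which bonds change between these labelled atoms? Two bonds form and one breaks. C8-C4 forms, and it joins the methylene carbon of the ring to the central carbon of the ketene. C7-C9 forms, and it joins the methylene end of the ketene to the carbonyl carbon of the ring. C8-C9 breaks, and the three-membered ring opens. C7-C4 drops to a single bond.

How are the reacting atoms linked at the saddle point? C4, C7, C8 and C9 form a ring of four atoms there.

What is new in the product? A five-membered ring, closed by the two new bonds, holds two carbonyl groups with C7 between them: C4 and C9 each keep their oxygen by a double bond. C4 is now bonded to C7 and C8, and C9 to C7 and the hydroxyl-bearing carbon.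

On geometries from B3LYP-D3(BJ)/def2-SVP throughout: electronic energies in the gas phase, with barriers from the separated molecules. Between B3LYP/def2-SVP and B3LYP-D3(BJ)/def2-SVP this step's barrier moves by -4.9 kcal/mol: from 25.0 kcal/mol to 20.1 kcal/mol. In its class, 189 steps computed alike, the same change comes to -7.1 kcal/mol in the median and to between -8.6 kcal/mol and -5.6 kcal/mol in eight of ten: this step lies over the upper end of that span. The barrier at B3LYP/def2-SVP with the class's median added came within 1.5 kcal/mol of the barrier at B3LYP-D3(BJ)/def2-SVP in eight of ten or more of these steps: allow for as much on a next step of the class. On this step itself 25.0 kcal/mol with the median added gives 17.9 kcal/mol, 2.2 kcal/mol from the 20.1 kcal/mol at B3LYP-D3(BJ)/def2-SVP: outside that allowance; taken as it is, the barrier at B3LYP/def2-SVP misses that at B3LYP-D3(BJ)/def2-SVP by 4.9 kcal/mol; this step is itself among the 189 steps counted.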